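The phenyl member `[CH2:5]=[C:4](C)[O:1][CH2:7]/[CH:3]=[CH:2]/c1ccccc1` and the chloro member `[CH2:5]=[C:4](C)[O:1][CH2:7]/[CH:3]=[CH:2]/Cl` share one skeleton. O1 links C4 to C7; C4 carries a methyl group and a double bond to the methylene end C5, and C7 is joined to C3, which is double-bonded to C2. The two differ in one group, the one on C2: a phenyl group in one member, a chlorine in the other. C5-C2 forms and O1-C7 breaks in the same step, through a chair transition state with a ring of six reacting atoms. The varied group therefore sits directly on an atom that gains a bond.

The forecaster reasoned that the comparison would turn on electronics. The forecaster assumed that carbon-oxygen cleavage would run ahead of carbon-carbon formation. It reasoned that the fragment C7-C3-C2 would then carry partial positive character. The forecaster reasoned that a phenyl group on C2 would delocalize that charge into its ring. A chlorine on C2 was expected to withdraw density from that same centre, with only weak lone-pair donation to offset it. The forecaster expected the phenyl member to have the lower barrier and judged how wide the gap would be.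

Unless something else is named, an energy here is an electronic energy at ωB97M-V/def2-TZVP on geometries from B3LYP-D3(BJ)/def2-SVP in the gas phase, and a barrier is counted from the reactant at its lowest located minimum. On the order of the two members, the blind forecast that the phenyl member would have the lower barrier holds: the barrier in electronic energy above the reactant at its lowest located minimum at ωB97M-V/def2-TZVP//B3LYP-D3(BJ)/def2-SVP in the gas phase for the chloro member, 33.8 kcal/mol, is higher than that for the phenyl member, 32.3 kcal/mol. The blind forecast of 1.5 kcal/mol for the gap by which the phenyl member would lie below the other, both barriers taken in electronic energy above the reactant at its lowest located minimum at ωB97M-V/def2-TZVP//B3LYP-D3(BJ)/def2-SVP in the gas phase, came out exactly right, which counts as a hit. In the calculation, the barrier in electronic energy above the reactant at its lowest located minimum at ωB97M-V/def2-TZVP//B3LYP-D3(BJ)/def2-SVP in the gas phase of the phenyl member lies 1.5 kcal/mol below that of the chloro member.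

The change sits on C2, and the bond to look at next is C5-C2. In the optimised structures, C5-C2 at the transition state of the phenyl member, 2.37 Å, is longer than that bond at the transition state of the chloro member, 2.31 Å. The bond that breaks is O1-C7, and its carbon C7 is joined to C3, the neighbour of C2. For this bond, O1-C7 at the transition state of the chloro member, 1.91 Å, is shorter than that bond at the transition state of the phenyl member, 1.97 Å. The bond orders are of Wiberg's kind, in the IAO basis, at B3LYP-D3(BJ)/def2-SVP. On that scale, the mean share of their change in bond order that the two forming and breaking bonds have made at the transition state of the chloro member, 43%, and that at the transition state of the phenyl member, 44%, are about the same. Taken member by member, at the transition state of the phenyl member, C5-C2 is less advanced than O1-C7, and at the transition state of the chloro member, O1-C7 is further along than C5-C2. For the evenness of the two changes, the synchronicity at the transition state of the phenyl member, 0.69, is smaller than that at the transition state of the chloro member, 0.76. The transition state is central in both members. At the end of the step, the reaction energy in electronic energy between the separate, relaxed molecules of the two sides at ωB97M-V/def2-TZVP//B3LYP-D3(BJ)/def2-SVP in the gas phase for the chloro member, -20.1 kcal/mol, is lower than that for the phenyl member, -17.5 kcal/mol. The geometries' own level supplies a second pair of barriers: the barrier in electronic energy above the reactant at its lowest located minimum at B3LYP-D3(BJ)/def2-SVP in the gas phase for the phenyl member, 26.5 kcal/mol, is lower than that for the chloro member, 28.5 kcal/mol.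

Does the C5-C2 distance at the transition state go along with the barrier in this pair?

In this pair the lower barrier in electronic energy above the reactant at its lowest located minimum at ωB97M-V/def2-TZVP//B3LYP-D3(BJ)/def2-SVP in the gas phase goes with the longer C5-C2 distance at the transition state.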